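Read off the drawings: both reactants, `[CH2:9]=[CH:1][O:4][C@@H:5]([CH:7]=[CH2:3])C1CC1` and `[CH2:9]=[CH:1][O:4][C@H:5]([CH:7]=[CH2:3])O[Si](C)(C)C`, have the same chain of six reacting atoms, C9, C1, O4, C5, C7, C3. A vinyl group sits on O4, and C5 carries O4, a vinyl group (C7, C3), one hydrogen and the group that varies. In one member that group is a cyclopropyl ring, joined through carbon. In the other it is trimethylsiloxy, joined through oxygen, so C5 there carries two oxygens. The one change therefore sits directly on a reacting atom, the carbon that gives up its bond to O4. The whole step, labelled: `C1CC1[C@@H:5]([O:4][CH:1]=[CH2:9])[CH:7]=[CH2:3]>>C1CC1/[CH:5]=[CH:7]/[CH2:3][CH2:9][CH:1]=[O:4]`. C9-C3 forms, O4-C5 breaks, C1-C9 and C3-C7 drop to single bonds, C1-O4 rises to a double bond and C5-C7 rises to a double bond, leaving an aldehyde at C1 with the group still on C5. In both members the reacting atoms form a ring of six atoms at the transition state, a chair.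

The forecaster reasoned that O4-C5 would break somewhat in advance of C9-C3 forming. It expected positive character at C5 and C7 at the transition state, mistakenly for C7, since an allyl unit carries such charge on its end carbons, here C5 and C3. The forecaster reasoned that a group on C5 able to donate electron density there would bring the barrier down. The trimethylsiloxy oxygen should do that through a lone pair, and the forecaster judged the cyclopropyl group a weaker donor through its ring bonds. The forecaster expected the two oxygens on C5 to give the trimethylsiloxy reactant some stabilization of its own, offsetting part of that gain. The forecaster concluded that the trimethylsiloxy member would have the lower barrier, and it reasoned out a figure for the gap from those two effects.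

For what follows, energies are given in electronic energy at ωB97M-V/def2-TZVP//B3LYP-D3(BJ)/def2-SVP in the gas phase, unless something else is named, and a barrier is counted from the reactant at its lowest located minimum. The blind forecast that the trimethylsiloxy member would have the lower barrier holds: the barrier in electronic energy above the reactant at its lowest located minimum at ωB97M-V/def2-TZVP//B3LYP-D3(BJ)/def2-SVP in the gas phase for the trimethylsiloxy member, 28.4 kcal/mol, is lower than that for the cyclopropyl member, 30.2 kcal/mol. The size of the gap next: the blind forecast of 3.0 kcal/mol for the gap by which the trimethylsiloxy member would lie below the other, both barriers taken in electronic energy above the reactant at its lowest located minimum at ωB97M-V/def2-TZVP//B3LYP-D3(BJ)/def2-SVP in the gas phase, came out 1.2 kcal/mol too large, which counts as a hit. The barrier in electronic energy above the reactant at its lowest located minimum at ωB97M-V/def2-TZVP//B3LYP-D3(BJ)/def2-SVP in the gas phase of the cyclopropyl member lies 1.8 kcal/mol above that of the trimethylsiloxy member.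

Now the two transition states, and the bond orders are of Wiberg's kind, in the IAO basis, at B3LYP-D3(BJ)/def2-SVP. Start with O4-C5, the bond that breaks at the carbon carrying the group. O4-C5 at the transition state of the trimethylsiloxy member, 2.01 Å, is longer than that bond at the transition state of the cyclopropyl member, 1.96 Å. O4-C5 has made 62% of its change in bond order at the transition state of the trimethylsiloxy member, and O4-C5 has made 57% of its change in bond order at the transition state of the cyclopropyl member.

Then C9-C3, the new bond at the far end of the ring. C9-C3 at the transition state of the cyclopropyl member, 2.46 Å, is shorter than that bond at the transition state of the trimethylsiloxy member, 2.51 Å. The share of its change in bond order that C9-C3 has made at the transition state of the trimethylsiloxy member, 24%, and that at the transition state of the cyclopropyl member, 26%, are about the same.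

Each member's two bonds, side by side: at the transition state of the trimethylsiloxy member, C9-C3 is less advanced than O4-C5, and at the transition state of the cyclopropyl member, C9-C3 is less advanced than O4-C5. The transition state is central in both members.

Where the step ends: the reaction energy in electronic energy between the separate, relaxed molecules of the two sides at ωB97M-V/def2-TZVP//B3LYP-D3(BJ)/def2-SVP in the gas phase for the cyclopropyl member, -17.6 kcal/mol, is lower than that for the trimethylsiloxy member, -15.1 kcal/mol.

Last line for these notes, the two barriers again: the barrier in electronic energy above the reactant at its lowest located minimum at B3LYP-D3(BJ)/def2-SVP in the gas phase for the cyclopropyl member, 25.0 kcal/mol, is higher than that for the trimethylsiloxy member, 21.2 kcal/mol.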